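Bonds to make and to redraw in `N#C[C:6](=[CH2:3])[CH-:5][N+:2]#[C:1]c1ccncc1>>N#C[C:6]1=[CH:5][N:2]=[C:1](c2ccncc2)[CH2:3]1`: C1-C3 is the new one; C1-N2, C5-C6 and C6-C3 change their drawn order. The step drawn here, read from left to right, is a 1,5-electrocyclisation of a C-vinyl nitrile ylide. The reactant is drawn with a pair of formal charges: the plus on N2 and the minus on C5. C1 carries the pyridine ring, bonded through the ring carbon opposite the ring nitrogen, and is triply bonded to N2. N2 is joined to C5, a carbon with one hydrogen, and C5 is singly bonded to C6. C6 carries the cyano group and a double bond to C3, a methylene end. C1 and C3 are the ends of the reacting chain, and C1-C3 forms between them. No bond is broken in the drawing. C5-C6 rises to a double bond and C6-C3 drops to a single bond. C1-N2 is drawn triple on the left and double on the right. The product `N#C[C:6]1=[CH:5][N:2]=[C:1](c2ccncc2)[CH2:3]1` is neutral, with a new five-membered ring of C1, N2, C5, C6 and C3, and C3 is now a ring methylene bonded to both C1 and C6. In the steps of this class one molecule passes through the saddle point; either barrier is a height above the reactant at its lowest located minimum; energies, harmonic frequencies and geometries are from B3LYP-D3(BJ)/def2-SVP, gas phase. A barrier with zero-point energy is the electronic barrier plus the change in the energy that vibrations retain at absolute zero. -0.2 kcal/mol: that is the correction of this step, whose barrier is 13.2 kcal/mol in electronic energy and 13.0 kcal/mol with zero-point energy. Over 145 counted steps of the class: a median correction of -0.4 kcal/mol, -0.6 kcal/mol to -0.2 kcal/mol for four in five; this step's correction lies at the upper end of that range. A margin of 0.2 kcal/mol around the electronic barrier less 0.4 kcal/mol took in at least four in five of these steps: keep it for a further step. Here: 13.2 kcal/mol less 0.4 kcal/mol leaves 12.8 kcal/mol, against 13.0 kcal/mol computed: 0.2 kcal/mol apart, inside the margin.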